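I start where the forecaster started. It could see the structures, the bonds that change, the level and the medium. It could see no number of the calculation. So I take the same view and read the drawing.

The step as drawn: `C/[N+:9]([CH2-:7])=[CH:5]/C.N#CC[CH:3]=[CH2:4]>>C[N:9]1[CH2:7][C@@H:3](CC#N)[CH2:4][C@H:5]1C`. As drawn, from left to right, this step is a 1,3-dipolar cycloaddition of an azomethine ylide to an alkene. Partner A is `[CH2-:7]/[N+:9](C)=[CH:5]\C`, which bears C5, C7 and N9, and partner B is `[CH2:4]=[CH:3]CC#N`, which bears C3 and C4.

I go through partner A atom by atom. N9 carries a methyl group and the formal plus charge. C7 is a bare methylene end with the formal minus charge. C5 is joined to N9 by the drawn double bond and carries a methyl group. Now partner B. C4 is its bare methylene end. C3 carries the cyanomethyl group. In the product, C5-C4 is a new bond and C7-C3 is a new bond. N9, C7, C3, C4 and C5 make a ring of five atoms. C5-N9 drops to a single bond, and so does C4-C3. The path in hand is the exo one, with cyanomethyl as the reference group.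

Now the forecaster's line of thought. The forecaster pictured partner A as a high-lying, nucleophilic dipole. It reasoned that the methylene would insulate the cyano group from the double bond. The forecaster judged that partner B would be weakly activated at best. It expected C7, the unsubstituted end, to be the more nucleophilic terminus. The forecaster reasoned that C7-C3 should be the shorter forming bond at the transition state. It expected C5-C4 to be the longer one. The forecaster assumed that the methyl on C5 and the branch on C3 would add to the barrier. It reasoned that the step would be strongly exothermic and that the transition state should lie early. The forecaster concluded with one figure for the barrier and one length for each forming bond.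

I leave that there and go to the saddle point, taking the bonds one at a time. The optimised structure has C5-C4 at 2.49 Å at the transition state. The forecast of 2.30 Å for C5-C4 was 0.19 Å too short. The other new bond comes next. In the same structure I find C7-C3 at 2.49 Å. The forecast of 2.22 Å for C7-C3 was 0.27 Å too short. For scale I need the finished ring, which has C5-C4 at 1.56 Å at the product end of the path and C7-C3 at 1.55 Å.

Next I want bonding in place of distance. By bond order is meant the Wiberg bond order in the IAO basis, by charge the IAO charge, at B3LYP-D3(BJ)/def2-SVP. The saddle point carries C5-C4 with a bond order of 0.25 at the transition state and C7-C3 with a bond order of 0.25. Inside the partners I read C5-N9 with a bond order of 1.33, C7-N9 with a bond order of 1.31 and C4-C3 with a bond order of 1.67.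

How far has the ring closure come? On average the two forming bonds stand at 23% of their change in bond order. The blind forecast that the transition state would be early holds: the transition state is early.

What about the balance between the two new bonds? At the transition state, C5-C4 and C7-C3 are about equally far along, with a synchronicity of 1.00 at the transition state. Along the path the bonds change in one stage.

Which way does charge run? Partner A has given up 0.16 e of charge at the transition state, and partner B has taken up 0.16 e of charge at the transition state. The frontier orbitals come next. The gap from the HOMO of partner B to the LUMO of partner A at B3LYP-D3(BJ)/def2-SVP, 7.9 eV, is larger than the gap from the HOMO of partner A to the LUMO of partner B at B3LYP-D3(BJ)/def2-SVP, 3.9 eV.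

Now energy. Unless something else is named, barriers are counted from the complex of the two partners and given in free energy (harmonic, 1 M), in the gas phase, at ωB97M-V/def2-TZVP//B3LYP-D3(BJ)/def2-SVP.

I take the cost of distortion. The electronic distortion energy of partner B at B3LYP-D3(BJ)/def2-SVP in the gas phase, 5.2 kcal/mol, is smaller than that of partner A, 7.7 kcal/mol. Opposite it stands an electronic interaction energy of -17.2 kcal/mol between the two distorted partners at the transition state at B3LYP-D3(BJ)/def2-SVP in the gas phase.

What is the step worth from end to end? The calculation puts it at a reaction energy of -55.4 kcal/mol between the minima at the two ends of the path, in free energy (harmonic, 1 M) at ωB97M-V/def2-TZVP//B3LYP-D3(BJ)/def2-SVP in the gas phase.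

Last, the climb itself. With the saddle point and the minima on both sides kept as optimised at B3LYP-D3(BJ)/def2-SVP, the barrier in free energy (harmonic, 1 M) above the complex of the two partners in the gas phase comes to 6.3 kcal/mol at B3LYP-D3(BJ)/def2-SVP, 7.5 kcal/mol at M06-2X/6-311+G(d,p), 8.4 kcal/mol at M06-2X/def2-TZVP, 6.4 kcal/mol at PBE0-D3(BJ)/def2-TZVP and 8.2 kcal/mol at ωB97M-V/def2-TZVP. The blind forecast of 22.0 kcal/mol for the barrier in free energy (harmonic, 1 M) above the complex of the two partners at ωB97M-V/def2-TZVP//B3LYP-D3(BJ)/def2-SVP in the gas phase was 13.8 kcal/mol too high.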